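The case pairs two small molecules, `CC(=O)[N-:4][N+:5](C)=[CH2:9]` and `O=C[CH:1]=[CH2:6]`. In the former, the formally negative nitrogen N4 carries an acetyl group, and its neighbour N5, formally positive, carries a methyl group and is drawn with a double bond to the terminal methylene carbon C9. The three atoms N4, N5 and C9 make up the reacting unit of this partner. In the latter, the alkene carbon C1 bears the formyl group, while C6 is an unsubstituted methylene end. The product, `CC(=O)[N:4]1[N:5](C)[CH2:9][CH2:6][C@H:1]1C=O`, is a saturated five-membered ring holding the two nitrogen atoms side by side, with the formyl group on the ring carbon next to the acylated nitrogen.

Comparison of the drawn structures fixes the bookkeeping. C9-C6 forms, joining the two methylene ends. N4-C1 forms, linking the acylated nitrogen to the formyl-bearing carbon. C9-N5 drops to a single bond, and C6-C1 drops to a single bond as well. The transition state treated here is the exo one, with the enal s-trans.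

What the drawings leave open can be put as three questions. How high is the barrier? Where in the course of the bond changes does the transition state lie? Do the two new bonds change in step, or one after the other? The discussion below walks the computed path from the reactant end to the product end and takes these up as they arise.

Two conventions are needed. On energies, barriers are counted from the complex of the two partners; unless something else is named they are given in electronic energy, in the gas phase, at B3LYP-D3(BJ)/def2-SVP. On bonding, by bond order is meant the Wiberg bond order in the IAO basis.

At the reactant end, the thing to look at is the separation across each of the two contacts that are to become ring bonds. In the calculation, at 2% of the stretch of the path in which the bonds change the electronic energy at B3LYP-D3(BJ)/def2-SVP in the gas phase is 1.3 kcal/mol above the complex of the two partners, with C9-C6 at 2.65 Å (bond order 0.10), N4-C1 at 2.66 Å (0.07).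

The next matter is the height of the top of the profile. The path's own summit corresponds to a barrier in electronic energy above the complex of the two partners at B3LYP-D3(BJ)/def2-SVP in the gas phase that comes to 4.6 kcal/mol. A single-point evaluation on the same geometries returns a barrier in electronic energy above the complex of the two partners at ωB97M-V/def2-TZVP//B3LYP-D3(BJ)/def2-SVP in the gas phase that comes to 9.0 kcal/mol. As to its location, the transition state lies at 32% of the stretch of the path in which the bonds change.

Beyond the summit, attention turns to the product side, and again to the carbon-carbon and nitrogen-carbon contacts read side by side. On that side of the path, at 77% of the stretch of the path in which the bonds change the electronic energy at B3LYP-D3(BJ)/def2-SVP in the gas phase is 12.1 kcal/mol below the complex of the two partners, with C9-C6 at 1.59 Å (bond order 0.92), N4-C1 at 1.96 Å (0.62).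

There remains the question of sequence between the two ring-closing bonds, which only the whole path can settle, and on this the computed bond orders show that along the path N4-C1 lags behind C9-C6.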